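`COc1ccccc1[C:3](=[O:6])[CH2:1][SiH3:9]`

The carbonyl carbon C3 carries an aryl ring with a methoxy group in the ortho position, and its oxygen O6 has no other partner. Next to C3 stands the methylene carbon C1, and C1 holds the silyl group with its silicon Si9. The reaction as drawn is `COc1ccccc1[C:3](=[O:6])[CH2:1][SiH3:9]>>COc1ccccc1[C:3]([O:6][SiH3:9])=[CH2:1]`. The step drawn here, read from left to right, is a 1,3-shift of a silyl group from carbon to oxygen. Si9-O6 forms and Si9-C1 breaks. In the drawing, C3-O6 drops to a single bond and C1-C3 rises to a double bond. The aryl ring and its methoxy group stay as they are in both structures.

From these structures one would expect one transition state and no intermediate, with the path running as one stage. The forecaster reasoned that silicon would tolerate expanded coordination well, so that the silicon-oxygen bond should form earlier along the path than the silicon-carbon bond breaks. The stronger silicon-oxygen bond should supply a driving force that would pull the transition state toward the reactant side. The constraints of the geometry would keep it near the middle, so the forecaster judged it central. The forecaster argued that the barrier would stem from the partial loss of bonding at C1.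

For the energies that now follow, the level is B3LYP-D3(BJ)/def2-SVP in the gas phase, the energies are given in electronic energy and a barrier is counted from the minimum at the reactant end of the path, unless something else is named. The bond orders are of Wiberg's kind, in the IAO basis and the charges are IAO charges. Si9 is the atom to watch, with its contacts to O6 and C1. Once 1% of the stretch of the path in which the bonds change lies behind, the electronic energy at B3LYP-D3(BJ)/def2-SVP in the gas phase has come to 6.9 kcal/mol above the minimum at the reactant end of the path; Si9-O6 measures 2.51 Å (bond order 0.07), Si9-C1 measures 1.93 Å (0.87). Keeping to Si9-O6 and Si9-C1, once 51% of that stretch lies behind, the energy has come to 26.6 kcal/mol; Si9-O6 measures 2.00 Å (bond order 0.32), Si9-C1 measures 2.12 Å (0.64). At 51% of that stretch the path is not yet at its end: the energy there lies 30.4 kcal/mol above the minimum at the product end of the path. The calculation gives a reaction energy that comes to -3.8 kcal/mol in electronic energy between the minima at the two ends of the path at B3LYP-D3(BJ)/def2-SVP in the gas phase.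

Where does the transition state lie? The transition state is reached at 62% of the stretch of the path in which the bonds change. The blind forecast that the transition state would be central holds: early or late is judged here by the bond orders: on average the two forming and breaking bonds have come 55% of their way at the transition state (early under 40%, late over 60%), which makes it central; the place on the way, in per cent of the stretch, is a second measure. Do Si9-O6 and Si9-C1 change together or one after the other? Si9-O6 has made half of its change by 58% of the stretch of the path in which the bonds change, and Si9-C1 has made half of its change by 61% of that stretch. Concerning the sequence, the blind forecast that Si9-O6 would change before Si9-C1 along the path stays open: the calculation does not settle it. The forecast that the path would run in one stage holds: along the path the bonds change in one stage.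

How high is the climb? The calculation finds a barrier that comes to 25.4 kcal/mol in electronic energy above the minimum at the reactant end of the path at ωB97M-V/def2-TZVP//B3LYP-D3(BJ)/def2-SVP in the gas phase. Beside it stands a barrier that comes to 29.8 kcal/mol in electronic energy above the minimum at the reactant end of the path at B3LYP-D3(BJ)/def2-SVP in the gas phase. The blind forecast of 29.0 kcal/mol for the barrier in electronic energy above the minimum at the reactant end of the path at B3LYP-D3(BJ)/def2-SVP in the gas phase proved 0.8 kcal/mol too low, which counts as a hit.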